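`CO[c:9]1nc[cH:2][n:5][n:6]1.CC(C)C[C:1]#[CH:8]`

What sits at the reacting atoms? A methoxy group sits on C9 of the six-membered ring of `CO[c:9]1nc[cH:2][n:5][n:6]1`, and C9 stands between N6 and an unlabelled ring nitrogen. C2, the other reacting ring carbon, bears one hydrogen and is bonded to N5. In the alkyne `CC(C)C[C:1]#[CH:8]`, C1 bears an isobutyl group and C8 bears one hydrogen.

Drawn in full, the step is `CO[c:9]1nc[cH:2][n:5][n:6]1.CC(C)C[C:1]#[CH:8]>>CO[c:9]1nc[cH:2][cH:8][c:1]1CC(C)C.[N:5]#[N:6]`.

The step drawn here, read from left to right, is a Diels-Alder reaction of a triazine or pyridazine with an alkyne in which dinitrogen leaves in the same kinetic step.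

From the saddle point the path followed at this level leads down to the aromatic ring and dinitrogen and passes the bicyclic adduct's geometry without stopping at a minimum.

Which bonds are made? C9-C1 forms and C2-C8 forms, and these two new bonds join the ends of the alkyne to ring carbons that stand opposite each other.

Which bonds are lost? C9-N6 breaks and N5-C2 breaks. N5 and N6 leave the ring as dinitrogen, `N#N`, with a triple bond between them.

What is new in the product? The product `CO[c:9]1nc[cH:2][cH:8][c:1]1CC(C)C` is a pyridine, its ring closed through C1 and C8, with the methoxy group on C9 and the isobutyl group on the neighbouring C1. C1-C8, a triple bond in the alkyne, is a ring bond there.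

Electronic energies in the gas phase, barriers from the separated molecules; both levels on geometries from B3LYP-D3(BJ)/def2-SVP.

-0.6 kcal/mol: by so much this step's barrier moves from M06-2X/def2-TZVP, 26.9 kcal/mol, to ωB97M-V/def2-TZVP, 26.3 kcal/mol.

The moves of 296 steps computed alike in its class have the median -0.5 kcal/mol; eight of ten of those steps lie between -1.0 kcal/mol and -0.1 kcal/mol: this step lies inside that span.

Little comes from the class's median move, -0.5 kcal/mol, so look to the allowance; for a next step computed alike expect the barrier at ωB97M-V/def2-TZVP within 0.5 kcal/mol of its barrier at M06-2X/def2-TZVP plus the class's median: the sum lay that near in eight of ten or more of the steps counted.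

By themselves this step's two barriers differ by 0.6 kcal/mol; with the median added the sum reads 26.4 kcal/mol and misses by 0.1 kcal/mol: within the allowance.

This step is itself among the 296 steps counted.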